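`N[C:4](=O)[CH2:3][C:9]1(N)C[CH2:7]1`

Reading the drawing from the reacting atoms, C4 is the carbon of a primary amide, C9 is a carbon of a cyclopropane ring and carries an amino group, and the methylene C3 links the two in `N[C:4](=O)[CH2:3][C:9]1(N)C[CH2:7]1>>N[C:4](=O)[CH2:7]C[C:9](N)=[CH2:3]`. In this step a carbon-carbon bond forms, two carbon-carbon bonds break and a carbon-carbon single bond becomes a double bond; the steps of its class, steps that start from one molecule, taken from two public data sets and computed anew, all share this pattern of bonds between the same elements. The class takes in which changing bonds share an atom and leaves out all else in a structure; in size the members go up to 10 non-hydrogen atoms. The starting molecule is a short amide chain that ends in this amino-substituted ring. The ring is made up of C9, the methylene C7 and one further methylene carbon that has no label. C3 and C7 each carry two hydrogens, and C4 has its oxygen and its nitrogen. The bond C9-C7 breaks and the three-membered ring opens. The bond C3-C4 breaks, and the amide carbon parts from C3. The new bond C7-C4 forms, and the amide carbon is attached to what was a ring carbon. C9-C3 rises to a double bond. At the saddle point, the reacting atoms C3, C4, C7 and C9 form a ring of four atoms. The product is an open chain with an enamine at one end, where C9 bears the amino group and C3 is the terminal methylene, and the primary amide at the other end, attached through C7, with the unlabelled carbon linking C7 to C9. In this class one molecule passes through the saddle point; its barriers here are measured from the minimum at the reactant end of the path, at B3LYP-D3(BJ)/def2-SVP, on that level's own geometries and harmonic frequencies, the gas ideal at 1 atm, 298.15 K. A Gibbs free energy of activation adds to the electronic barrier the changes in zero-point energy, thermal enthalpy and, times minus the temperature, entropy. -1.2 kcal/mol: that is the correction of this step, whose barrier is 61.5 kcal/mol in electronic energy and 60.3 kcal/mol in free energy. The class is counted over 406 steps: their median correction is -2.1 kcal/mol, and four in five of them fall between -3.5 kcal/mol and -1.0 kcal/mol; the step told here lies inside that range. To estimate a further step of this class, take 2.1 kcal/mol off its electronic barrier and expect to be within 1.4 kcal/mol, as for at least four in five counted steps. The rule's answer for this step is 59.4 kcal/mol, the calculated barrier 60.3 kcal/mol; they part by 0.9 kcal/mol: inside the margin.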